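Notes to self, starting from the drawing: `F[C:6]([CH:8]=[CH2:4])=[CH2:5].CC1(C)CC(C)(C)[C:7]1=[S:3]>>CC1(C)CC(C)(C)[C:7]12[CH2:5][C:6](F)=[CH:8][CH2:4][S:3]2`

On the left, the fluorine sits on C6, right next to the methylene end C5. The other end of the chain is the methylene C4, attached to C8, which carries a hydrogen. In the partner, C7 is double-bonded to the sulfur S3 and is a member of a four-membered ring. Both ring neighbours of C7 carry two methyl groups, so four methyl groups stand next to that reacting carbon, while S3 has no substituent at all.

On the right, two bonds form: C5-C7 and C4-S3. C7 stays in its four-membered ring and also belongs to a new six-membered ring made of C7, C5, C6, C8, C4 and S3, so it is a spiro centre. C7-S3 drops to a single bond. C6-C8 rises to a double bond, and C5-C6 and C8-C4 each drop to a single bond.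

As drawn, from left to right, this step is a hetero-Diels-Alder reaction of a diene with a thiocarbonyl compound.

The saddle point and the minima on both sides were optimised at B3LYP-D3(BJ)/def2-SVP in the gas phase. Every other level here is a single point on those structures. Open questions: how high is the barrier at each level, what does each level give for the reaction energy, and how far does each barrier lie from the one at the geometry's own level?

Convention for these notes: unless something else is named, an energy here is an electronic energy at B3LYP-D3(BJ)/def2-SVP in the gas phase and a barrier is counted from the separated molecules. For the climb to the saddle point, the calculation gives a barrier of 13.2 kcal/mol above the separated molecules, in electronic energy at B3LYP-D3(BJ)/def2-SVP in the gas phase. The single point with the smaller basis set comes out at a barrier of 25.4 kcal/mol above the separated molecules, in electronic energy at B3LYP/6-31G(d)//B3LYP-D3(BJ)/def2-SVP in the gas phase. The remaining single point yields a barrier of 22.2 kcal/mol above the separated molecules, in electronic energy at ωB97X-D/def2-TZVP//B3LYP-D3(BJ)/def2-SVP in the gas phase.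

Now the two ends of the step. The geometry's own level has a reaction energy that comes to -33.0 kcal/mol between the separate, relaxed molecules of the two sides, in electronic energy at B3LYP-D3(BJ)/def2-SVP in the gas phase. The single point on the same minima with the smaller basis set has a reaction energy that comes to -18.6 kcal/mol between the separate, relaxed molecules of the two sides, in electronic energy at B3LYP/6-31G(d)//B3LYP-D3(BJ)/def2-SVP in the gas phase. The other single point has a reaction energy that comes to -33.4 kcal/mol between the separate, relaxed molecules of the two sides, in electronic energy at ωB97X-D/def2-TZVP//B3LYP-D3(BJ)/def2-SVP in the gas phase.

Back to the barriers, in the same order of levels, each one against the geometry's own level.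

Set against B3LYP-D3(BJ)/def2-SVP, B3LYP/6-31G(d)//B3LYP-D3(BJ)/def2-SVP raises the barrier, counted from the separated molecules, by 12.2 kcal/mol; both barriers are in electronic energy in the gas phase.

Set against B3LYP-D3(BJ)/def2-SVP, ωB97X-D/def2-TZVP//B3LYP-D3(BJ)/def2-SVP raises the barrier, counted from the separated molecules, by 9.0 kcal/mol; both barriers are in electronic energy in the gas phase.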